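Two reactions lie in front of me, and I read them as drawn. The first is `Fc1ccc([C:6]#[N+:9][O-:3])cc1.C[C:8]#[C:7]C(F)(F)F>>C[c:8]1[o:3][n:9][c:6](-c2ccc(F)cc2)[c:7]1C(F)(F)F`. The second is `Fc1ccc([C:6]#[N+:9][O-:3])cc1.CO[C:7]#[C:8]C>>CO[c:7]1[c:6](-c2ccc(F)cc2)[n:9][o:3][c:8]1C`. The same partner `[O-:3][N+:9]#[C:6]c1ccc(F)cc1` stands in both. Its chain runs C6, N9, O3, and the fluorinated aryl ring hangs on C6. The other partner is an alkyne in both: `C[C:8]#[C:7]C(F)(F)F` in one member, `C[C:8]#[C:7]OC` in the other. C8 carries a methyl group in both. C7 carries the group I am changing: trifluoromethyl or methoxy. That group sits directly on an atom that gains a bond. Two bonds form, C6-C7 and O3-C8, and the ring that closes has five atoms.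

Now a blind forecast, made from the structures. The forecaster reasoned that any difference would come from the alkyne. It reasoned that the methoxy group would push electron density onto C8 and leave C7 wanting a nucleophile. The forecaster expected a mismatched pairing on this path, with the electrophilic C6 meeting C7 and the nucleophilic O3 meeting an electron-rich C8. For the trifluoromethyl group on C7 the forecaster expected a lowered acceptor orbital on the alkyne. It reasoned that C6 would bond to an accepting C7 while O3 would close onto C8, and it judged this pairing matched, though it was probably mistaken to call C7 accepting, since trifluoromethyl usually makes the far carbon, here C8, the accepting end. The forecaster concluded that the trifluoromethyl alkyne would react with the lower barrier, and it guessed a figure for the gap.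

I need a convention before I name any energy: barriers are counted from the complex of the two partners; unless something else is named they are given in electronic energy, in the gas phase, at ωB97M-V/def2-TZVP//B3LYP-D3(BJ)/def2-SVP. The blind forecast that the trifluoromethyl member would have the lower barrier holds: the barrier in electronic energy above the complex of the two partners at ωB97M-V/def2-TZVP//B3LYP-D3(BJ)/def2-SVP in the gas phase for the trifluoromethyl member, 17.3 kcal/mol, is lower than that for the methoxy member, 21.0 kcal/mol. On the size of the gap, the blind forecast of 3.0 kcal/mol for the gap by which the trifluoromethyl member would lie below the other, both barriers taken in electronic energy above the complex of the two partners at ωB97M-V/def2-TZVP//B3LYP-D3(BJ)/def2-SVP in the gas phase, came out 0.7 kcal/mol too small, which counts as a hit.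

In the calculation, the barrier in electronic energy above the complex of the two partners at ωB97M-V/def2-TZVP//B3LYP-D3(BJ)/def2-SVP in the gas phase of the methoxy member lies 3.7 kcal/mol above that of the trifluoromethyl member. The calculation also gives a barrier for the trifluoromethyl member of 15.6 kcal/mol in electronic energy above the complex of the two partners at B3LYP-D3(BJ)/def2-SVP in the gas phase. Beside it stands a barrier for the methoxy member of 18.7 kcal/mol in electronic energy above the complex of the two partners at B3LYP-D3(BJ)/def2-SVP in the gas phase.

Now I go to the two transition states and take the bonds one at a time. I start with C6-C7, at the carbon that carries the varied group. C6-C7 at the transition state of the methoxy member, 2.23 Å, is shorter than that bond at the transition state of the trifluoromethyl member, 2.27 Å. Next I take O3-C8, at the carbon with the methyl group. O3-C8 at the transition state of the methoxy member, 2.38 Å, is longer than that bond at the transition state of the trifluoromethyl member, 2.26 Å.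

The words bond order need a definition: the bond orders are of Wiberg's kind, in the IAO basis, at B3LYP-D3(BJ)/def2-SVP. I take the trifluoromethyl member on its own. At the transition state of the trifluoromethyl member, C6-C7 and O3-C8 are about equally far along. Across the pair, the two members are about the same in the share of its change in bond order that C6-C7 has made and the share of its change in bond order that O3-C8 has made, all at the transition state. And the place on the path? The transition state is early in both members.

Where does the step end? The reaction energy in electronic energy between the minima at the two ends of the path at ωB97M-V/def2-TZVP//B3LYP-D3(BJ)/def2-SVP in the gas phase for the trifluoromethyl member, -81.7 kcal/mol, and that for the methoxy member, -81.7 kcal/mol, are about the same.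

And the distance O3-C8 at the transition state, does it go with the barrier in this pair?

In this pair the lower barrier in electronic energy above the complex of the two partners at ωB97M-V/def2-TZVP//B3LYP-D3(BJ)/def2-SVP in the gas phase goes with the shorter O3-C8 distance at the transition state.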